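`CC(=O)[C:3]#[N+:4][N-:8]C.[CH2:2]=[O:9]`

Notes to self, drawing first: an acetyl group sits on C3, a methyl group sits on N8, and C2 is a methylene end carrying two hydrogens. The step as drawn: `CC(=O)[C:3]#[N+:4][N-:8]C.[CH2:2]=[O:9]>>CC(=O)[C:3]1=[N:4][N:8](C)[CH2:2][O:9]1`. The step drawn here, read from left to right, is a 1,3-dipolar cycloaddition of a nitrile imine to a carbonyl group. The left side has two molecules. One is the nitrile imine `C[N-:8][N+:4]#[C:3]C(C)=O`, an open chain running C3, N4, N8, with a formal plus charge on N4 and a formal minus charge on N8. The other is formaldehyde `[CH2:2]=[O:9]`, with C2 double-bonded to O9. The right side has one molecule, `CC(=O)[C:3]1=[N:4][N:8](C)[CH2:2][O:9]1`, a neutral five-membered ring running C3, N4, N8, C2, O9. Two bonds are new: C3-O9 forms and N8-C2 forms. C3-N4 is drawn triple on the left and double on the right. O9-C2 drops to a single bond. The formal charges on N4 and N8 are gone on the product side. The geometries come from B3LYP-D3(BJ)/def2-SVP and stay the same at both levels; all energies are electronic energies in the gas phase; reaction energies are differences between the separate, relaxed molecules of the two sides. From B3LYP-D3(BJ)/def2-SVP to ωB97M-V/def2-TZVP this step's reaction energy goes from -54.9 kcal/mol to -60.4 kcal/mol: a shift of -5.5 kcal/mol. Over 67 counted steps of this class, the same change of level shifts the reaction energy by -5.9 kcal/mol in the median, by -7.6 kcal/mol to -4.9 kcal/mol in eight of ten; this step, one of those counted, lies inside that span. With a further step of this class in hand, take 5.9 kcal/mol off its reaction energy at B3LYP-D3(BJ)/def2-SVP to estimate the one at ωB97M-V/def2-TZVP; the margin is 1.7 kcal/mol, as far as that span reaches from the median; that margin is on the change of level alone. This step by the rule: -54.9 kcal/mol less 5.9 kcal/mol comes to -60.8 kcal/mol; at ωB97M-V/def2-TZVP the calculation gives -60.4 kcal/mol; 0.4 kcal/mol apart, inside the margin.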